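Read as drawn, the reaction joins `[CH2-:9]/[N+:5](C)=[CH:1]\[C:3](C)=O` to the alkyne `CC#CCC`. The first partner has an acetyl group on C1, a methyl group on N5 and a bare methylene end at C9. With its reacting atoms labelled, the ethyl member is `C/[N+:5]([CH2-:9])=[CH:1]/[C:3](C)=O.CC[C:4]#[C:6]C>>CC[C:4]1=[C:6](C)[CH2:9][N:5](C)[C@H:1]1[C:3](C)=O`. C1-C4 and C9-C6 form, and the product `CC[C:4]1=[C:6](C)[CH2:9][N:5](C)[C@H:1]1[C:3](C)=O` holds a five-membered ring. In the methylthio member, the alkyne is `C[C:6]#[C:4]SC`, and the product is `CS[C:4]1=[C:6](C)[CH2:9][N:5](C)[C@@H:1]1[C:3](C)=O`. The one change is the group on C4, an atom at which a new bond forms. The neighbouring alkyne carbon C6 carries a methyl group in both members.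

The forecaster reasoned that an ethyl group would leave the triple bond unpolarized. An alkyne of that kind was thought to be an unexceptional partner. Sulfur was expected to donate its lone pair into the triple bond and raise the occupied orbital of the alkyne. It was also expected to lower the empty orbital. The forecaster argued that such an alkyne should interact better with both frontier orbitals of the other partner. Sulfur on C4 should also stabilize any partial charge gathering there. The forecaster reasoned that an ethyl group could offer no such help. The forecaster concluded that the methylthio alkyne should have the lower barrier, and it guessed a size for the gap.

Energies are given in electronic energy at ωB97M-V/def2-TZVP//B3LYP-D3(BJ)/def2-SVP in the gas phase and a barrier is counted from the separated molecules, unless something else is named. On the direction of the effect, the blind forecast that the methylthio member would have the lower barrier holds: the barrier in electronic energy above the separated molecules at ωB97M-V/def2-TZVP//B3LYP-D3(BJ)/def2-SVP in the gas phase for the ethyl member, 9.2 kcal/mol, is higher than that for the methylthio member, 5.5 kcal/mol. The blind forecast of 3.0 kcal/mol for the gap by which the methylthio member would lie below the other, both barriers taken in electronic energy above the separated molecules at ωB97M-V/def2-TZVP//B3LYP-D3(BJ)/def2-SVP in the gas phase, came out 0.7 kcal/mol too small, which counts as a hit. Going from ethyl to methylthio on C4, the barrier in electronic energy above the separated molecules at ωB97M-V/def2-TZVP//B3LYP-D3(BJ)/def2-SVP in the gas phase of the methylthio member lies 3.7 kcal/mol below that of the ethyl member.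

The question now goes to C1-C4, the new bond on the atom that carries the group, and then to C9-C6. Bond orders are Wiberg bond orders in the IAO basis, at B3LYP-D3(BJ)/def2-SVP. The two members are about the same in the mean share of their change in bond order that the two forming bonds have made, the share of its change in bond order that C1-C4 has made, the share of its change in bond order that C9-C6 has made and the synchronicity, all at the transition state. On position along the path, the transition state is early in both members. As for where the step ends, the reaction energy in electronic energy between the separate, relaxed molecules of the two sides at ωB97M-V/def2-TZVP//B3LYP-D3(BJ)/def2-SVP in the gas phase for the ethyl member, -70.3 kcal/mol, is higher than that for the methylthio member, -72.6 kcal/mol. For the method behind the geometries, the barrier in electronic energy above the separated molecules at B3LYP-D3(BJ)/def2-SVP in the gas phase for the ethyl member, 5.7 kcal/mol, is higher than that for the methylthio member, 1.4 kcal/mol.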